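Question: how does `CNCC(C)=O` split in a single step into `C=NC` and `CC=O`, what does the saddle point look like, and how high is the barrier?

Begin with the drawn structure, `C[C:4](=O)[CH2:3][NH:2]C`. N2 is a secondary amine nitrogen: it carries a methyl group, the hydrogen H2 and the methylene carbon C3. C3 is bonded in turn to C4, the carbonyl carbon, which bears its oxygen and a methyl group of its own. In the products, `C[N:2]=[CH2:3]` keeps N2 and C3, and `C[CH:4]=O` keeps C4 together with H2. Three bonds must therefore change as drawn. N2-H2 breaks. C3-C4 breaks. C4-H2 forms. The bond between C3 and N2, single in the reactant, is drawn double in the imine. The reacting atoms N2, C3, C4 and H2 make up a ring of four atoms at the transition state.

What would one expect from these structures alone? The forecaster reasoned that a ring this small gives a poor orbital arrangement for a hydrogen shared between two heavy atoms. It reasoned that nothing in the reactant is prepared for the motion, and that the products would give no great driving force. The forecaster concluded that the four-centre geometry alone should set the barrier, and that the barrier should be very high. On the geometry, the forecaster pictured H2 between N2 and C4. It thought that the bond from nitrogen to hydrogen is short and stiff, so that a small stretch would remove much of its bond order. The forming bond from carbon to hydrogen was expected to be only partly made, and to be somewhat the longer of the two. The forecaster inferred that N2-H2 should be the one further along.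

Now the saddle point itself. The calculation gives C4-H2 at 1.22 Å and N2-H2 at 1.63 Å and C3-C4 at 1.68 Å at the transition state. On the forming bond to hydrogen: the forecast of 1.43 Å for C4-H2 is 0.21 Å longer than the calculated value. On the breaking bond to hydrogen: the forecast of 1.36 Å for N2-H2 is 0.27 Å shorter than the calculated value.

How far has each bond come? A word on terms: by bond order is meant the Wiberg bond order in the IAO basis, by charge the IAO charge, at B3LYP-D3(BJ)/def2-SVP on the data set's geometries. On the two bonds to hydrogen: N2-H2 stands at 76% of its change in bond order at the transition state, and C4-H2 stands at 70% of its change in bond order. On these two bonds: the blind forecast that N2-H2 would be further along than C4-H2 at the transition state has the numbers leaning in its favour: they put N2-H2 ahead, though not by enough on every measure for a firm call. The carbon-carbon bond is a different matter: C3-C4 stands at 26% of its change in bond order at the transition state. The calculation finds that at the transition state, N2-H2 is further along than C3-C4, because the bond order of N2-H2 at the transition state, 0.22, is smaller than that of C3-C4, 0.72. Against the forming bond, at the transition state, C3-C4 is less advanced than C4-H2. For the bond that is drawn double in the imine the calculation gives a C3-N2 bond order of 1.16 at the transition state. Over the whole set, the three forming and breaking bonds have made 57% of their change in bond order on average, and the transition state is central.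

Which character does the shared hydrogen have? The calculation gives a charge of 0.12 e on H2 at the transition state, beside a charge of -0.17 e on N2 and a charge of 0.23 e on C4.

Only now the energies, and the convention comes with them: what follows is electronic energy at B3LYP-D3/TZVP in the gas phase wherever nothing else is named, with each barrier counted from the reactant as the data set optimised it on its own. The energies are the RGD1 data set's own, at B3LYP-D3/TZVP; the set assigned the saddle point to this reaction with a trained classifier and reports no path followed from it at a DFT level; bond orders and charges are ours, at B3LYP-D3(BJ)/def2-SVP on the data set's geometries. For the fragmentation the calculation gives an 85.8 kcal/mol barrier in electronic energy at B3LYP-D3/TZVP in the gas phase (above the reactant as the data set optimised it on its own). On the height of the barrier: the blind forecast of 70.0 kcal/mol for the barrier in electronic energy at B3LYP-D3/TZVP in the gas phase (above the reactant as the data set optimised it on its own) lies 15.8 kcal/mol under the calculated value. Comparing the two sides, the calculation gives a 22.7 kcal/mol reaction energy in electronic energy at B3LYP-D3/TZVP in the gas phase (between the molecules of the two sides, each as the data set optimised it on its own). For the back reaction, imine plus aldehyde to the amino ketone, the calculation gives a reverse barrier in electronic energy at B3LYP-D3/TZVP in the gas phase (above the separate products, each as the data set optimised it on its own) that comes to 63.1 kcal/mol.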